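Question: how high is the barrier for turning `C#C[C@H]1N[C@H]1C#N` into `[C-]#[N+][C@@H]1N[C@@H]1C#C`, and how can that barrier be estimated when nothing has been worked out for the case itself?

Start with the drawings. The reactant, written with labels as `C#C[C@H]1N[C@H:7]1[C:6]#[N:5]`, is a ring of three atoms: two carbons and a nitrogen that carries a hydrogen. One ring carbon bears an ethynyl group. The other ring carbon is C7, and it bears the cyano group through C6, whose triple bond runs on to N5. In the product, `C#C[C@H]1N[C@H:7]1[N+:5]#[C-:6]`, the ring and the ethynyl group are drawn as they were. The cyano group has turned round: N5 is now attached to C7 and carries a formal positive charge, while C6 sits at the outer end with a formal negative charge.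

Two bonds change. C7-N5 forms. C7-C6 breaks. The triple bond between C6 and N5 is drawn triple on both sides. C7, C6 and N5 are the reacting atoms, and at the saddle point they form a ring of three atoms.

How high is that saddle point? A convention is needed for the energies: what follows is electronic energy at ωB97M-V/def2-TZVP on geometries from B3LYP-D3(BJ)/def2-SVP in the gas phase wherever nothing else is named, with each barrier counted from the minimum at the reactant end of the path. For the turn of the cyano group the calculation finds a barrier of 58.4 kcal/mol in electronic energy above the minimum at the reactant end of the path at ωB97M-V/def2-TZVP//B3LYP-D3(BJ)/def2-SVP in the gas phase. Where does the product lie against the reactant? The two ends of the path are separated by a reaction energy of 19.1 kcal/mol in electronic energy between the minima at the two ends of the path at ωB97M-V/def2-TZVP//B3LYP-D3(BJ)/def2-SVP in the gas phase. As for the place of the saddle point along the path, this is a central transition state.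

Now the source of a number when nothing is known for the case itself.

What makes these reactions one class: C7-N5 forms, and C7-C6 breaks; one reactant molecule; the data set of Grambow, Pattanaik and Green, computed anew at B3LYP-D3(BJ)/def2-SVP. Nothing else is shared by rule. The numbers of the class are counted over 49 of the reactions of this class from the data set of Grambow, Pattanaik and Green that we have computed anew, drawn by lot, each with a path of our own that joins its two ends.

The anchor is a median barrier of the class of 58.4 kcal/mol in electronic energy above the minimum at the reactant end of the path. Beside it stands a median reaction energy of the class of 20.3 kcal/mol in electronic energy. What does the card then say for this reaction? Here the class card's estimate of 58.4 kcal/mol for the barrier in electronic energy above the minimum at the reactant end of the path at ωB97M-V/def2-TZVP//B3LYP-D3(BJ)/def2-SVP in the gas phase, made without this reaction, came out exactly right. How good is such an estimate over the whole count? The test of the card yields a mean absolute error of 6.3 kcal/mol for the card's own estimate of the barrier in electronic energy (the median of the other members), each member left out in turn, and for 45% of the members the left-out estimate lies within two kcal/mol of the calculated barrier.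

The lengths come next. How far apart are the reacting atoms at the saddle points counted on the card? The card has a median C7-N5 length of 1.85 Å at the transition states of the class and a median C7-C6 length of 1.80 Å, and for the forming bond also a 90th-percentile C7-N5 length of 2.04 Å. The optimised saddle point of this reaction has 1.80 Å for C7-N5 and 1.71 Å for C7-C6 at the transition state. For the forming bond, the class card's estimate of 1.85 Å for C7-N5 at the transition state, made without this reaction, came out 0.05 Å too long. For the breaking bond, the class card's estimate of 1.80 Å for C7-C6 at the transition state, made without this reaction, came out 0.09 Å too long.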